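In the reaction `CC(/N=[CH:1]\[O:6]C)[CH:4]=[O:5]>>CC1N=[CH:1][O:5][CH:4]1[O:6]C`, the aldehyde carbon C4, double-bonded to O5 and bearing one hydrogen, is bonded to a saturated carbon that also carries a methyl group and a nitrogen; that nitrogen is double-bonded to C1, which bears one hydrogen and the methoxy oxygen O6. A class here gathers steps in which the same bonds change; in this step two carbon-oxygen bonds form, a carbon-oxygen bond breaks and a carbon-oxygen double bond becomes a single bond; its fellow members are steps that start from one molecule, from two public data sets, recomputed here. For the class it counts which bonds change and which of them share an atom, nothing else in the molecule; no member has more than 10 non-hydrogen atoms. The reactant is an open chain with an aldehyde group at one end and a formimidate group at the other, joined through the saturated carbon and the nitrogen. In the step, O6 and its methyl group pass from C1 to C4: C1-O6 breaks and C4-O6 forms. O5 becomes attached to C1 through the new bond C1-O5, and C4-O5 drops to a single bond. At the saddle point, C1, O5, C4 and O6 form a ring of four atoms. The product is a five-membered ring made up of O5, C1, the nitrogen, the methyl-bearing carbon and C4. In this ring, C4 now bears the ring oxygen O5 and the methoxy oxygen O6, which makes it an acetal carbon, and C1 now bears O5 in place of O6. Electronic energies in the gas phase, barriers from the minimum at the reactant end of the path; both levels on geometries from B3LYP-D3(BJ)/def2-SVP. 64.5 kcal/mol at M06-2X/def2-TZVP, 61.1 kcal/mol at ωB97M-V/def2-TZVP: this step's barrier moves by -3.4 kcal/mol between the two. The class's own record, 72 steps computed alike: a median move of -3.0 kcal/mol, eight of ten from -3.9 kcal/mol to -2.4 kcal/mol: this step lies inside that span. For a next step of this class computed alike, add the class's median to its barrier at M06-2X/def2-TZVP and allow 0.9 kcal/mol either way for the barrier at ωB97M-V/def2-TZVP: eight of ten or more of the counted steps lay inside. Taken as it is, this step's barrier at M06-2X/def2-TZVP misses the one at ωB97M-V/def2-TZVP by 3.4 kcal/mol; the sum with the median, 61.5 kcal/mol, is 0.4 kcal/mol off, within the allowance. This step is itself among the 72 steps counted.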